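`O=[C:5]([N:6]=[N+:3]=[N-:9])[C:7]1(c2cccnc2)CC1>>[N:9]#[N:3].O=[C:5]=[N:6][C:7]1(c2cccnc2)CC1`

`COC[C:7]1([C:5](=O)[N:6]=[N+:3]=[N-:9])CC1>>COC[C:7]1([N:6]=[C:5]=O)CC1.[N:3]#[N:9]`

As drawn, from left to right, either reaction is a Curtius rearrangement.

What stays the same in both reactions is the reacting end of the molecule. Each starting material is an acyl azide: the carbonyl carbon C5 carries an oxygen and an azide chain of N6, N3 and N9, with N6 bonded to C5. C5 is bonded in turn to C7, a carbon of a three-membered ring. The bonds change in the same way in both reactions. The C7-C5 bond breaks, the C7-N6 bond forms, and the N6-N3 bond breaks. The C5-N6 bond rises to a double bond, and the N3-N9 bond to a triple bond. N3 and N9 leave as a molecule of dinitrogen. The other product is an isocyanate, in which N6 is bonded to C7 and to C5, and C5 keeps its oxygen. The three-membered ring stays intact as drawn. One group is changed, and it sits directly on C7, an atom where one bond forms and one breaks. In the 3-pyridyl member that group is a pyridine ring, attached through one of its carbons. In the methoxymethyl member it is a methylene carrying a methoxy group.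

All barriers here come from one level, B3LYP-D3(BJ)/def2-SVP, in the gas phase; a barrier means, for both members, the height above the reactant at its lowest located minimum; the geometries come from B3LYP-D3(BJ)/def2-SVP for both kinds of energy, the harmonic frequencies from the same level; no lower barrier is named where the two lie within 1.0 kcal/mol; a zero-point-corrected energy holds the electronic energy and the zero-point energy of the harmonic vibrations.

In electronic energy, the 3-pyridyl member has a barrier of 38.2 kcal/mol and the methoxymethyl member one of 41.2 kcal/mol; between the two lies a gap of 3.0 kcal/mol, the 3-pyridyl member being the lower.

In the zero-point-corrected energy the calculation gives 35.2 kcal/mol for the 3-pyridyl member and 38.3 kcal/mol for the methoxymethyl member: the 3-pyridyl member has the lower one, by 3.1 kcal/mol.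

From electronic energy to the zero-point-corrected energy the 3-pyridyl member's barrier moves by -3.0 kcal/mol and the methoxymethyl member's by -2.9 kcal/mol; with its sign, as the methoxymethyl member's barrier less the 3-pyridyl member's, the gap reads +3.0 kcal/mol and then +3.1 kcal/mol: a move of 0.1 kcal/mol.

For the 297 pairs counted in this class, which 203 reactions make up, barriers move by 3.0 kcal/mol in the median, gaps by 0.1 kcal/mol, each taken without its sign; in eight of ten pairs the gap moves by 0.2 kcal/mol at most; among the 146 pairs with a called gap in electronic energy the order is the same in the zero-point-corrected energy for 141, the other way round for none and too close to call for 5; the count holds this pair too.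

Should a further pair of this class come up, carry the gap over from electronic energy to the zero-point-corrected energy unchanged and allow 0.2 kcal/mol, which covers eight cases of ten; the barriers themselves move at least twice as far: 3.0 kcal/mol in the median against 0.1 kcal/mol; these numbers leave aside how near the harmonic treatment comes to the truth.

For this pair the gap's move is 0.1 kcal/mol: within the 0.2 kcal/mol of eight in ten; the pair's order holds: the 3-pyridyl member has the lower barrier in electronic energy and in the zero-point-corrected energy.

How often such an estimate holds was counted on some computed cases of the class; for further cases it may hold less often.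

Outside that comparison, on the same geometries, the more reliable ωB97M-V/def2-TZVP gives electronic barriers of 30.4 kcal/mol for the 3-pyridyl member and 32.3 kcal/mol for the methoxymethyl member.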